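Bonds to make and break in `NC(=O)[N+:6](O)([O-:8])[C:2](N)=O>>NC(=O)[N:6](O)[O:8][C:2](N)=O`: C2-O8 forms, N6-C2 breaks. The steps of one class all share one pattern of changing bonds between the same elements; in this step a carbon-oxygen bond forms and a carbon-nitrogen bond breaks; the members are steps that start from one molecule, taken from a public data set and computed anew. In the steps of one class the same bonds change and the same ones share an atom; the members have at most 10 non-hydrogen atoms.

The reactant is one molecule built round N6. N6 carries a formal plus charge and four substituents: a hydroxyl group, the oxygen O8 with a formal minus charge, and two carbamoyl groups, each joined through its carbonyl carbon. The formal charges sit on neighbouring atoms and cancel over the molecule. C2 is the carbonyl carbon of one of the carbamoyl groups: it bears a doubly bonded oxygen, an amino group and N6. O8 has N6 as its one bonded partner. The reacting atoms make a chain with N6 in the middle, joined to C2 on one side and to O8 on the other. At the saddle point C2, N6 and O8 form a ring of three atoms. In the product, C2-O8 is the new bond: O8 now links N6 and C2 as a bridging oxygen and carries no formal charge, C2 bears O8 in place of N6, and N6 has three substituents and no formal charge.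

The geometries come from B3LYP-D3(BJ)/def2-SVP; the barriers, electronic energies in the gas phase, count from the minimum at the reactant end of the path. Between M06-2X/def2-TZVP and ωB97M-V/def2-TZVP this step's barrier moves by +1.1 kcal/mol: from 11.7 kcal/mol to 12.8 kcal/mol. Its class, 145 steps computed alike, has a median of -2.1 kcal/mol for that change, with eight of ten from -3.2 kcal/mol to +0.1 kcal/mol: this step lies over the upper end of that span. The allowance, 2.2 kcal/mol, is larger than the class's median move, -2.1 kcal/mol: on a next step of this class computed alike expect the barrier at ωB97M-V/def2-TZVP within 2.2 kcal/mol of the barrier at M06-2X/def2-TZVP with the median added, as in eight of ten or more of these steps; on a single step the median may bring the sum nearer or take it further off. This step's own barriers, 11.7 kcal/mol at M06-2X/def2-TZVP and 12.8 kcal/mol at ωB97M-V/def2-TZVP, differ by 1.1 kcal/mol; once the median is added the distance is 3.2 kcal/mol (the sum: 9.6 kcal/mol): outside the allowance; on this step the median added makes the miss larger, not smaller. The 145 steps counted include this step.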